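How high is the barrier for this ring closure, and which atoms take part in it?

Start with the groups that sit on the reacting atoms, as the drawing gives them: `CC(=O)[N-:1][N+:2](C)=[CH2:8].C[C:6]#[C:9]CO>>CC(=O)[N:1]1[N:2](C)[CH2:8][C:6](C)=[C:9]1CO`. On the left stands a chain of three heavy atoms: N1, N2 and C8. N1 carries an acetyl group and a formal negative charge. N2 carries a methyl group and a formal positive charge. It is joined to N1 by a single bond and to C8 by a double bond. C8 is a methylene end, with two hydrogens and no other group on it. The second molecule is an alkyne. C6 and C9 are the two carbons of its triple bond. C6 carries a methyl group, and C9 carries a hydroxymethyl group.

Now read the right-hand side of the arrow. C8 is bonded to C6 there, and N1 is bonded to C9, so both ends of the three-atom chain are attached to the former alkyne carbons. Walk around the new ring: N1, N2, C8, C6, C9, and back to N1. That makes five ring atoms, two of them nitrogen and three of them carbon. Two bonds form in this step, C8-C6 and N1-C9. C8-N2 drops to a single bond, and C6-C9 drops to a double bond, which is the one double bond in the ring. Both nitrogens are drawn without formal charges in the product.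

The substituents keep their places. The acetyl group stays on N1 and the methyl group stays on N2. The hydroxymethyl group stays on C9, which is now the ring carbon bonded to N1. The methyl group on C6 stays too, and C6 is now the ring carbon bonded to C8. C8 keeps its two hydrogens and has become a ring methylene. The whole change is drawn as one step from the two molecules to the ring.

Energies are electronic, at B3LYP-D3(BJ)/def2-SVP; the barrier is counted from the complex of the two partners; each number in a solvent rests on single points at the gas-phase geometries and is set against the gas phase; 0.5 kcal/mol or less counts as about the same. The calculation finds a barrier of 17.9 kcal/mol in the gas phase. With the conductor-like model, acetonitrile lowers the barrier by 0.7 kcal/mol; toluene lowers it by 0.4 kcal/mol: the second counts as about the same as in the gas phase. With SMD, acetonitrile lowers the barrier by 0.6 kcal/mol; toluene lowers it by 0.5 kcal/mol: the second counts as about the same as in the gas phase. For each solvent the two continuum models, the conductor-like one and SMD, give barriers within 0.5 kcal/mol of each other. The charges are IAO charges. The labelled atoms as drawn are N1, N2, C6, C8 and C9: C8-C6 and N1-C9 form between them, C8-N2 drops to a single bond and C6-C9 drops to a double bond. The labelled atoms bear 0.22 e less charge, whatever its sign, at the transition state than at the reactant end of the path. Take the 7,221 steps computed alike whose labelled atoms bear over 0.10 e less charge, signs aside, at the transition state: in every 100 of them acetonitrile in the conductor-like model lowers the barrier in 31, leaves it about the same in 37 and raises it in 32; this step is among the 31 with the lower barrier; in SMD acetonitrile lowers this step's barrier.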